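How high is the barrier when the two ring systems of this molecule turn against each other? The answer starts from the drawing, `[CH2:5](COC)[n:3]1c(n[n:8][c:7]1-[c:6]1[c:2](c2cccc(c2n[cH:4]1)C(F)(F)F)[Cl:9])S`. A five-membered triazole ring holds three nitrogens, among them N3 and N8, and its remaining carbon, apart from C7, carries a thiol group. N3 also bears a methoxyethyl chain. C7 bonds to C6 of a quinoline, a six-membered pyridine ring fused to a benzene ring, and that benzene ring carries a trifluoromethyl group. Within the pyridine ring, C4 stands between C6 and the ring nitrogen, while C2 stands between C6 and a fusion carbon. A neural network potential named OrbMol v2 provided both energies and geometries. No bond forms or breaks here, and start and end share one drawing. The moving part is the single bond C7-C6. The step is the passage of two joined aromatic rings through a common plane. Of the four atoms beside the axis, N3 bears a methylene carbon, N8 is bare, C2 bears a chlorine and C4 bears a hydrogen. The drawing leaves three questions open. How far do the rings stand out of one plane at the minima? Which contacts tighten during the passage? Do both minima lie at one energy?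

Going through the plane brings N3 past C4 and N8 past C2. At the start the twist of one ring against the other is about 65°, at the saddle point 1°, at the end about 70°. The torsion N3-C7-C6-C2 measures 179° at the transition state. At the start C7-C6 is 1.47 Å, at the saddle point 1.48 Å, at the end 1.47 Å. The angle C7-C6-C2 is 124° at the start, 124° at the saddle point and 123° at the end. The potential imitates ωB97M-V with def2-TZVPD. Where N3 passes C4, H5···H4 closes to 1.78 Å at the saddle, and where N8 passes C2, N8···Cl9 closes to 2.83 Å in the transition state.

Barriers start from the first minimum, in gas-phase electronic energy. The answer to the opening question is a saddle point 10.9 kcal/mol above the start. The path began from a single initial conformer. The second minimum sits 1.4 kcal/mol above the first, with 9.5 kcal/mol for the reverse step. The passage with N3 facing C2 was not computed.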